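`C[C:9]#[N+:4][S-:1].COC(=O)O[CH:2]=[C:8](C)C>>COC(=O)O[C@@H:2]1[S:1][N:4]=[C:9](C)[C:8]1(C)C`

`C[C:9]#[N+:4][S-:1].C[C:8](C)=[CH:2]C=O>>C[C:9]1=[N:4][S:1][C@H:2](C=O)[C:8]1(C)C`

The two reactions drawn here belong to one class: read from left to right, each is a 1,3-dipolar cycloaddition of a nitrile sulfide to an alkene.

What stays the same in both: the nitrile sulfide and the alkene core. The nitrile sulfide is a linear chain of C9, N4 and S1, with a methyl group on C9. In the alkene, C8 and C2 share the double bond; C8 carries two methyl groups and C2 carries one hydrogen. Two bonds form in each reaction: C9-C8 forms at one end of the alkene and S1-C2 forms at the other. C8-C2 drops to a single bond. C9-N4 is drawn as a triple bond in the nitrile sulfide and as a double bond in the product.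

The one change is the remaining group on C2, an atom of the new S1-C2 bond. So the varied group sits right on a reacting atom. In the methoxycarbonyloxy member it is attached through an oxygen, and the carbonyl carbon beyond that oxygen carries a methoxy group. In the formyl member it is attached through the formyl carbon. Each product is a five-membered ring with sulfur and nitrogen bonded to each other. The ring runs S1, N4, C9, C8, C2, and the varied group stays on C2 in the product.

A gap is called only where it is larger than 1.0 kcal/mol; both members' barriers are counted from the separated molecules; all barriers here are electronic energies in the gas phase; the energies at both levels rest on the geometries optimised at B3LYP-D3(BJ)/def2-SVP.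

The methoxycarbonyloxy member comes to a barrier of 8.2 kcal/mol at B3LYP-D3(BJ)/def2-SVP, the formyl member to one of 5.8 kcal/mol: the formyl member has the lower one, by 2.4 kcal/mol.

At ωB97M-V/def2-TZVP, the methoxycarbonyloxy member has a barrier of 13.2 kcal/mol and the formyl member one of 11.0 kcal/mol; between the two lies a gap of 2.2 kcal/mol, the formyl member being the lower.

From B3LYP-D3(BJ)/def2-SVP to ωB97M-V/def2-TZVP the methoxycarbonyloxy member's barrier moves by +5.0 kcal/mol and the formyl member's by +5.2 kcal/mol; with its sign, as the formyl member's barrier less the methoxycarbonyloxy member's, the gap reads -2.4 kcal/mol and then -2.2 kcal/mol: a move of 0.2 kcal/mol.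

Across 522 counted pairs of 364 reactions in this class, a single barrier moves by a median of 5.1 kcal/mol, the gap of a pair by a median of 0.4 kcal/mol, signs left aside; eight of ten gaps keep within 0.8 kcal/mol; among the 284 pairs with a called gap at B3LYP-D3(BJ)/def2-SVP the order is the same at ωB97M-V/def2-TZVP for 243, the other way round for none and too close to call for 41; the count holds this pair too.

Turning to a further pair of the class, the gap at B3LYP-D3(BJ)/def2-SVP stands for the gap at ωB97M-V/def2-TZVP, give or take 0.8 kcal/mol in eight cases of ten; against a gap's 0.4 kcal/mol, a barrier's own median move is 5.1 kcal/mol: twice as much or more; these numbers are on the change of level alone, not on how true either level is.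

This pair's gap moves by 0.2 kcal/mol, within the 0.8 kcal/mol that eight of ten keep; the order of the two holds, with the formyl member the lower at B3LYP-D3(BJ)/def2-SVP as at ωB97M-V/def2-TZVP.

How often such an estimate holds was counted on some computed cases of the class; for further cases it may hold less often.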